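Look with me at the drawing, and start with the groups on the reacting atoms: `CCC(=O)[C:9]1=[CH:1][CH2:8][C:5]1=O>>CCC(=O)[C:9]([CH:1]=[CH2:8])=[C:5]=O`. The step drawn here, read from left to right, is an electrocyclic ring opening of a cyclobutenone to a vinylketene.

What do you see on the left? A four-membered ring of carbons, with a ketone inside it and a propanoyl group outside it. Which atom bears what? C5 is the ring carbonyl carbon, doubly bonded to its oxygen. C9 carries the propanoyl group and is joined by a double bond to C1, which has one hydrogen. C8 is the methylene carbon between C1 and C5. And on the right? An open chain, in which C9 carries three things: the propanoyl group, a vinyl group made of C1 and C8, and the ketene carbon C5. Which bond is gone? C5-C8 breaks, and no bond forms between atoms that were apart. What about the others? C1-C8 rises to a double bond, C5-C9 rises to a double bond, and C9-C1 drops to a single bond.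

All energies are electronic energies in the gas phase; each reaction energy is taken between the reactant and the product, each at its lowest located minimum; one set of geometries, optimised at B3LYP-D3(BJ)/def2-SVP, serves both levels. The reaction energy of this step is -8.1 kcal/mol at M06-2X/def2-TZVP, -5.6 kcal/mol at ωB97M-V/def2-TZVP, a shift of +2.5 kcal/mol. In this class, with 919 steps counted, shifts run from +2.0 kcal/mol to +3.1 kcal/mol in eight cases of ten, with a median of +2.5 kcal/mol; this step is among those counted and lies inside that span. Given a further step of the class, the estimate of the reaction energy at ωB97M-V/def2-TZVP is the value at M06-2X/def2-TZVP plus 2.5 kcal/mol; 0.6 kcal/mol is the margin, as far as that span reaches from the median; the margin tells how well the one level can stand in for the other in this class, not how accurate either is. Worked on this step, -8.1 kcal/mol plus 2.5 kcal/mol makes -5.6 kcal/mol: the value at ωB97M-V/def2-TZVP, to the tenth.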